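The bonds to make in `O=C1CC[N+:4](=[CH2:6])[N-:9]1.CCOC(=O)C[C:8]#[CH:1]>>CCOC(=O)C[C:8]1=[CH:1][CH2:6][N:4]2CCC(=O)[N:9]21` are C6-C1 and N9-C8. As drawn, from left to right, this step is a 1,3-dipolar cycloaddition of an azomethine imine to an alkyne.

No bond between the reacting atoms has to be cut outright. The C6-N4 double bond drops to a single bond. C1-C8, a triple bond in the alkyne, is a double bond in the product.

The molecule on the left, `[CH2:6]=[N+:4]1CCC(=O)[N-:9]1`, is a five-membered ring of three carbons and two nitrogens. One ring carbon is a carbonyl carbon bonded to N9, and the other two are methylene groups, one of them bonded to N4. N4 carries the formal plus charge and holds C6, a methylene end outside the ring, by the double bond. N9 carries the formal minus charge and sits between N4 and the carbonyl carbon.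

The other molecule, `[CH:1]#[C:8]CC(=O)OCC`, is the ethyl ester of a terminal alkyne. C1 is the alkyne end and bears a hydrogen. C8 bears a methylene group, which leads on to the ester carbonyl.

In the product, `CCOC(=O)C[C:8]1=[CH:1][CH2:6][N:4]2CCC(=O)[N:9]12`, N4 and N9 are both neutral. C6 stands between N4 and C1, and C8 is bonded to N9 and still carries the ester side chain. A new five-membered ring runs through N4, C6, C1, C8 and N9, and it shares the nitrogen-nitrogen bond with the old ring.

One set of geometries, optimised at B3LYP-D3(BJ)/def2-SVP, serves both levels; electronic energies in the gas phase are used throughout; a reaction energy is the difference between the separate, relaxed molecules of the two sides. From M06-2X/def2-TZVP to ωB97M-V/def2-TZVP this step's reaction energy goes from -59.5 kcal/mol to -63.3 kcal/mol: the reaction energy shifts by -3.8 kcal/mol. Within the class, over 448 counted steps, the median shift is -3.5 kcal/mol, with eight of ten between -4.1 kcal/mol and -2.6 kcal/mol; among those counted, this step lies inside that span. As to a further step of the class, its reaction energy at M06-2X/def2-TZVP less 3.5 kcal/mol stands for the one at ωB97M-V/def2-TZVP, usually to within 0.9 kcal/mol, as far as that span reaches from the median; the margin is on the shift between the two levels alone, not on how accurate either level is. This step by the rule: -59.5 kcal/mol less 3.5 kcal/mol comes to -63.0 kcal/mol; the calculation at ωB97M-V/def2-TZVP has -63.3 kcal/mol; the two values lie 0.3 kcal/mol apart, inside the margin; if the 3.5 kcal/mol is left out, the gap comes to 3.8 kcal/mol.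

How often such an estimate holds was counted on some computed cases of the class; for further cases it may hold less often.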